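Start with the groups on the reacting atoms in `Clc1ccc([CH:9]=[N+:3]=[N-:7])cc1.C[C:8]#[C:4]CC#N>>C[C:8]1=[C:4](CC#N)[C@H:9](c2ccc(Cl)cc2)[N:3]=[N:7]1`. On the diazo side, C9 carries one hydrogen and a para-chlorophenyl ring, and N3 links it to the terminal N7. On the alkyne side, C8 carries a methyl group, and C4 carries a methylene group that ends in a cyano group. What has to happen? C9-C4 and N7-C8 are the new bonds, and they close a five-membered ring.

As drawn, from left to right, this step is a 1,3-dipolar cycloaddition of a diazo compound to an alkyne.

How high should the climb be? The forecaster reasoned that this alkyne was only weakly activated. The cyano group was expected to pull inductively on C4 from one saturated carbon away, with no conjugation to the triple bond. The forecaster thought the para-chlorophenyl group would make the dipole a little less nucleophilic than an alkyl diazo compound, and it reasoned that conjugation would stabilise the delocalised transition state. With two substituents on the alkyne, the barrier should sit somewhat above that of an activated or terminal alkyne. And the energy of the whole step? The forecaster argued that two sigma bonds would form at the expense of weaker pi bonds, and it concluded that the step would be exothermic.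

Now to the numbers, and you need the convention first: unless something else is named, an energy here is an electronic energy at ωB97M-V/def2-TZVP on geometries from B3LYP-D3(BJ)/def2-SVP in the gas phase and a barrier is counted from the separated molecules. For this saddle point the calculation gives a barrier that comes to 14.4 kcal/mol in electronic energy above the separated molecules at ωB97M-V/def2-TZVP//B3LYP-D3(BJ)/def2-SVP in the gas phase. The blind forecast of 18.0 kcal/mol for the barrier in electronic energy above the separated molecules at ωB97M-V/def2-TZVP//B3LYP-D3(BJ)/def2-SVP in the gas phase lies 3.6 kcal/mol over the calculated value.

What do you get once the vibrations count? The first stop is a barrier that comes to 15.5 kcal/mol in electronic energy with zero-point energy above the separated molecules at ωB97M-V/def2-TZVP//B3LYP-D3(BJ)/def2-SVP in the gas phase. Go on to enthalpy and you reach a barrier that comes to 15.0 kcal/mol in enthalpy above the separated molecules at ωB97M-V/def2-TZVP//B3LYP-D3(BJ)/def2-SVP in the gas phase. Free energy brings you to a barrier that comes to 29.0 kcal/mol in free energy (harmonic, 1 atm) above the separated molecules at ωB97M-V/def2-TZVP//B3LYP-D3(BJ)/def2-SVP in the gas phase.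

What about the softest vibrations? The treatment of low modes after Grimme gives each vibration an entropy between that of a harmonic oscillator and that of a free rotor, closer to the rotor the softer the vibration, while zero-point energy and enthalpy stay harmonic. Applied here, it yields a barrier that comes to 29.7 kcal/mol in free energy (low modes after Grimme, 1 atm) above the separated molecules at ωB97M-V/def2-TZVP//B3LYP-D3(BJ)/def2-SVP in the gas phase.

And the standard state? Its change leaves you with a barrier that comes to 27.1 kcal/mol in free energy (harmonic, 1 M) above the separated molecules at ωB97M-V/def2-TZVP//B3LYP-D3(BJ)/def2-SVP in the gas phase. The same change with Grimme's low modes gives a barrier that comes to 27.8 kcal/mol in free energy (low modes after Grimme, 1 M) above the separated molecules at ωB97M-V/def2-TZVP//B3LYP-D3(BJ)/def2-SVP in the gas phase.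

Where does the step lead? The path has a reaction energy of -40.6 kcal/mol in electronic energy between the minima at the two ends of the path at B3LYP-D3(BJ)/def2-SVP in the gas phase. It also has a reaction energy of -46.8 kcal/mol in electronic energy between the minima at the two ends of the path at ωB97M-V/def2-TZVP//B3LYP-D3(BJ)/def2-SVP in the gas phase. The two sides show a reaction energy of -55.0 kcal/mol in electronic energy between the separate, relaxed molecules of the two sides at ωB97M-V/def2-TZVP//B3LYP-D3(BJ)/def2-SVP in the gas phase. The blind forecast of -45.0 kcal/mol for the reaction energy in electronic energy between the separate, relaxed molecules of the two sides at ωB97M-V/def2-TZVP//B3LYP-D3(BJ)/def2-SVP in the gas phase lies 10.0 kcal/mol over the calculated value.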